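How far apart are the two carbons of the new bond at the saddle point, and how high is the climb to it? Here is the step for you to think through: `c12cc[c:9](NC(Nc3ccc(cc3)F)=O)[cH:4]c2nc(-c2ccco2)c(n1)-c1occc1.[CH3:7]>>C1C=[C:9]([C@@H:4]([CH3:7])[C]2C=1N=C(c1occc1)C(=N2)c1occc1)NC(Nc1ccc(cc1)F)=O`. In kind, the step is an addition of a small carbon radical to a carbon of a six-membered aromatic ring.

What has to change? Follow the labels and you find C7, the carbon of the methyl radical, and C4, a ring carbon that carries a hydrogen in the substrate. C4-C7 forms, and no bond breaks as drawn. In the ring, C9-C4 falls to a single bond. On the product side, the unpaired electron is drawn on the ring-fusion carbon next to C4, a carbon that also bears a ring nitrogen.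

What sits near the reacting atoms? C9, the neighbour of C4, bears one nitrogen of a urea group, and the other nitrogen of that urea carries a fluorophenyl ring. Two furan rings stand on the pyrazine ring, which is fused to the ring under attack.

So you have two questions about the transition state. How far is C7 from C4 there, and what has become of C9-C4? The transition state has C4-C7 measuring 2.29 Å at the transition state, with C9-C4 measuring 1.39 Å in the transition structure. The ring bond shows C9-C4 measuring 1.37 Å at the start of the path and C9-C4 measuring 1.50 Å at the end of the path. The new bond comes to C4-C7 measuring 1.54 Å in the path's last minimum.

Now for the energy. For the numbers that come next, gas-phase electronic energy is meant, counted from the isolated molecules. Both energies and geometries were computed with a neural network potential, OrbMol v2. How high is the climb, then? The computation gives a barrier of 4.9 kcal/mol. And where does the step finish? It carries a reaction energy of -29.1 kcal/mol between the separated, relaxed molecules of the two sides. The barrier rests on one starting conformer. The potential aims to copy ωB97M-V/def2-TZVPD. To match DFT on like steps, the energy of the separated reactants was raised by four tenths of a kcal/mol.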